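The first structure, `[H]/N=C/C(C)CC=O`, is an open chain of four carbons with a functional group at each terminus and one methyl branch. Written with labels it is `[H]/N=[CH:4]/[CH:5](C)[CH2:7][CH:6]=O`. At one terminus stands an imine: the nitrogen carries one hydrogen and is doubly bonded to C4, which carries a hydrogen of its own. C4 is singly bonded to C5, a carbon with one hydrogen and the methyl group. C5 is bonded to the methylene carbon C7, and C7 to C6, the carbon of the aldehyde group. There is no ring and no formal charge. The drawing assigns a configuration at the imine double bond but none at C5.

Labels run through the whole chain; which of several like atoms carries a label into the next step is our convention and no finding. From the first structure to the last, by the labels: C5-C6 and C7-C4 are there at the end and were not at the start; C5-C4 and C7-C6 were there at the start and are not at the end; C6-C4 forms and breaks again on the way.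

Two things remain to be asked of the calculations. What stands, as drawn structures, between the two ends of this chain of steps? How high do the saddle points lie, and what do they look like where the bonds change?

Now the first step. In step 1 C6-C4 forms and C5-C4 and C7-C6 break. That gives two molecules, `C=CC` and `[H]/N=C/C=O`. In `C[CH:5]=[CH2:7]` C5 keeps its methyl group and C5-C7 rises to a double bond; this molecule is propene. In `[H]/N=[CH:4]/[CH:6]=O` the imine carbon and the aldehyde carbon are neighbours: C6-C4 is the new bond, and the two functional groups stand directly side by side. In the reactant C4 and C6 have C5 and C7 between them. At the saddle point the four reacting atoms, C4, C5, C7 and C6, form a ring of four atoms.

The energies are electronic energies, without zero-point or thermal corrections; the level is B3LYP-D3/TZVP, the medium the gas phase; a barrier counts from the side before its step, each molecule optimised on its own. The RGD1 data set reports no path followed from any of these saddle points at a DFT level: it tied each to its reaction by a trained classifier; the energies, at B3LYP-D3/TZVP, are the set's; the bond orders and charges, at B3LYP-D3(BJ)/def2-SVP on its geometries, are ours.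

For this fragmentation the calculation finds a barrier of 79.3 kcal/mol for step 1. Beside it stands a reaction energy of 26.8 kcal/mol for step 1. How far has each bond come in the one picture at the saddle point? On what the words mean: the charges are IAO charges and the bond orders are of Wiberg's kind, in the IAO basis, at B3LYP-D3(BJ)/def2-SVP on the data set's geometries. The optimised saddle point has 1.79 Å for C6-C4 and 2.21 Å for C5-C4 and 1.65 Å for C7-C6 at the saddle point of step 1. In bond orders it shows a bond order of 0.60 for C6-C4, a bond order of 0.26 for C5-C4 and a bond order of 0.74 for C7-C6. The bond between the two carbons that become the propene double bond has a bond order of 1.15 for C5-C7.

The second step has these two molecules as its reactants. In step 2 C5-C6 and C7-C4 form and C6-C4 breaks. The result is one molecule, `[H]/N=C/C[C@@H](C)C=O`, with labels `[H]/N=[CH:4]/[CH2:7][C@@H:5](C)[CH:6]=O`. Read off the drawing, the methylene carbon C7 is now bonded to the imine carbon C4, and C5, which bears the methyl group, is bonded to the aldehyde carbon C6. C5-C7 drops to a single bond, and C5 is drawn as a stereocentre. In the product C4 and C6 are no longer bonded; the two former propene carbons stand between them. The product is again an open chain of four carbons with an imine at one terminus, an aldehyde at the other and one methyl branch. The reacting atoms form a ring of four atoms at this saddle point as well.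

What does this addition cost? The computed answer is a barrier of 58.0 kcal/mol for step 2. With it comes a reaction energy of -26.7 kcal/mol for step 2. For the other direction there is a reverse barrier of 84.7 kcal/mol for step 2. The structure at the saddle point has 1.73 Å for C5-C6 and 2.11 Å for C7-C4 and 1.79 Å for C6-C4 at the saddle point of step 2. Its bond orders are a bond order of 0.63 for C5-C6, a bond order of 0.31 for C7-C4 and a bond order of 0.58 for C6-C4. The propene double bond is found with a bond order of 1.19 for C5-C7.

With the last side reached, the energies of the chain as a whole can be set out, and a word on what that whole is comes before them. The data set computed each step by itself, as a separate entry. Laying them end to end is our doing: one entry's product side is the next entry's reactant side, and its energies in the two entries agree within 0.05 kcal/mol. Nothing in the numbers says that a molecule would take this road.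

One group of statements is about the single barriers set against the summed heights, and about where this road comes out. The largest barrier is step 1's, 79.3 kcal/mol; the largest rise, 84.8 kcal/mol, runs from the starting molecule to step 2's saddle point: judged by electronic energy, no step of this chain is called the slowest. The saddle point of step 2 lies 84.8 kcal/mol above the starting molecule: the products of step 1 lie 26.8 kcal/mol above the starting molecule, and step 2's barrier of 58.0 kcal/mol comes on top of that. As for the last structure, this chain ends about level with the starting molecule: the two differ by 0.1 kcal/mol.

The other group is about the extremes of the chain and about the two saddle points on either side of the pair of molecules in the middle. From the starting molecule to the saddle point of step 2 this chain rises by 84.8 kcal/mol: the largest rise from any of its points to a later saddle point. The saddle point of step 2, 84.8 kcal/mol above the starting molecule, is the highest point of this chain. Seen from the middle, from the products of step 1 it is 52.5 kcal/mol back over step 1's saddle point and 58.0 kcal/mol on over step 2's: the way back is the lower one.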